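The bonds to be made and broken are read from the labelled reaction `C[C:7]([CH+][C:5](Cl)=[CH2:2])=[CH2:9]>>C[C+:7]1C=[C:5](Cl)[CH2:2][CH2:9]1`. As drawn, from left to right, this step is a 4 pi electrocyclic ring closure of a pentadienyl cation. One bond has to be made, C9-C2, and no bond is lost outright: the other changes are changes of bond order. The reactant is an open chain of five carbons, running from C9 through C7, an unlabelled central carbon and C5 to C2. It carries one formal positive charge, drawn on that central carbon, which bears a single hydrogen. Both ends of the chain are methylene groups: C9 is double-bonded to C7, and C2 is double-bonded to C5. A methyl group stands on C7 and a chlorine atom stands on C5, so each neighbour of the cationic carbon carries one substituent. The two carbons that must join, C9 and C2, bear hydrogens alone. Reactant and product are isomers: no atom enters or leaves, and every hydrogen stays on its carbon as drawn. With the new bond in place, C9-C7 drops to a single bond, and C5-C2 drops to a single bond. The product has a new five-membered ring, closed by C9-C2, and C9 and C2 are now its two adjacent methylene carbons. The chlorine-bearing C5 has a new double bond to the former central carbon, and C7, still bearing its methyl group, now carries the formal positive charge. Counted from the reactant at its lowest located minimum: electronic energies, gas phase, geometries from B3LYP-D3(BJ)/def2-SVP throughout. 7.4 kcal/mol at B3LYP-D3(BJ)/def2-SVP, 6.6 kcal/mol at B3LYP-D3(BJ)/def2-TZVP: this step's barrier moves by -0.8 kcal/mol between the two. The 188 steps of its class computed alike show 0.0 kcal/mol in the median for that change, eight of ten between -0.8 kcal/mol and +0.4 kcal/mol: this step lies at the lower edge of that span. The class's median move, 0.0 kcal/mol, is small: what counts on a next step of this class computed alike is the allowance: the barrier at B3LYP-D3(BJ)/def2-SVP with the median added came within 0.8 kcal/mol of the barrier at B3LYP-D3(BJ)/def2-TZVP in eight of ten or more of these steps. On this step itself 7.4 kcal/mol with the median added gives 7.4 kcal/mol, 0.8 kcal/mol from the 6.6 kcal/mol at B3LYP-D3(BJ)/def2-TZVP: within that allowance; taken as it is, the barrier at B3LYP-D3(BJ)/def2-SVP misses that at B3LYP-D3(BJ)/def2-TZVP by 0.8 kcal/mol; this step is itself among the 188 steps counted.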